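In `C/[N:1]=[CH:7]/[O:8][C:4](=O)c1ccccc1>>C[N:1]([CH:7]=[O:8])[C:4](=O)c1ccccc1`, N1-C4 forms and O8-C4 breaks. The step drawn here, read from left to right, is a Mumm rearrangement.

The reactant is a single neutral molecule with no formal charges. Read from its left end, a methyl group sits on N1, and N1 is doubly bonded to C7. C7 carries one hydrogen and O8. O8 is singly bonded to C4, the carbon of a benzoyl group, and C4 also bears a doubly bonded oxygen and a phenyl ring. N1 has no bond to C4 in the reactant, and the atoms that lie between them along the chain are C7 and O8. The benzoyl group therefore has to pass from the oxygen end of this chain to the nitrogen end.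

Two further bonds change order. C7-O8 rises to a double bond, and C7-N1 drops to a single bond. The methyl group stays on N1, the hydrogen stays on C7, and the phenyl ring and the doubly bonded oxygen stay on C4. No atom enters or leaves, so reactant and product are isomers.

The product is an imide. N1 now bears three carbons: the methyl carbon, C4 of the benzoyl group, and C7, which has become a formyl carbon with O8 as its carbonyl oxygen.

Both barriers are electronic energies in the gas phase, counted from the reactant at its lowest located minimum, on geometries from B3LYP-D3(BJ)/def2-SVP. From B3LYP/def2-SVP to B3LYP-D3(BJ)/def2-SVP this step's barrier goes from 24.6 kcal/mol to 22.7 kcal/mol: by -1.9 kcal/mol. Among the 110 steps of its class computed alike the median move is -1.0 kcal/mol; between -2.0 kcal/mol and +0.3 kcal/mol lie eight of ten: this step lies inside that span. What to allow for on a next step of this class computed alike: 1.3 kcal/mol around the barrier at B3LYP/def2-SVP with the class's median added, as in eight of ten or more of these steps. For this step the sum is 23.6 kcal/mol and the barrier at B3LYP-D3(BJ)/def2-SVP 22.7 kcal/mol: 0.9 kcal/mol apart, within the allowance; without the median added the miss is 1.9 kcal/mol; this step is one of the 110 steps counted.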